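As a bench chemist I look at the bonds, so here is the step: `Cc1cc(-c2cccc([N+](=O)[O-])c2)c[n:6][c:5]1[N:9]=[N+:1]=[N-:3]>>Cc1cc(-c2cccc([N+](=O)[O-])c2)c[n:6]2[c:5]1[n:9][n:1][n:3]2`. The one bond that has to be made is N6-N3, from the ring nitrogen N6 to the end nitrogen N3 of the azide chain. Nothing has to be broken outright: the chain from C5 through N9 and N1 to N3 stays in one piece. N6 and C5 are already bonded in the starting ring, and N9 hangs on C5. On the left, C5-N9 is drawn as a single bond and N1-N3 as a double bond; on the right, both belong to the new ring. The product carries a five-membered ring fused to the six-membered ring it started with. The methyl group stands on the ring carbon next to C5, and the nitrophenyl group stays on the same ring. As drawn, from left to right, this step is an azide-tetrazole ring closure.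

Two plain questions come to mind. How high is the saddle point between these two ends? And how far does that number differ when the level of theory changes and the structures stay put? The saddle point and the minima on both sides were optimised at B3LYP-D3(BJ)/def2-SVP. Each other level is a single point on those structures: the atoms stay where that optimisation left them, and only the energy is worked out anew. Here the level is B3LYP-D3(BJ)/def2-SVP in the gas phase, energies are told in electronic energy and a barrier is measured from the reactant at its lowest located minimum, save where something else is named.

Three other levels stand beside it. Start with the pair that share a basis set. Set against B3LYP-D3(BJ)/def2-SVP, B3LYP/6-31G(d)//B3LYP-D3(BJ)/def2-SVP lowers the barrier, counted from the reactant at its lowest located minimum, by 2.1 kcal/mol; both barriers are in electronic energy in the gas phase. The partner in that pair comes next. Set against B3LYP-D3(BJ)/def2-SVP, B3LYP-D3(BJ)/6-31G(d)//B3LYP-D3(BJ)/def2-SVP lowers the barrier, counted from the reactant at its lowest located minimum, by 2.7 kcal/mol; both barriers are in electronic energy in the gas phase. The last level carries another functional name and another basis set. Set against B3LYP-D3(BJ)/def2-SVP, PBE0-D3(BJ)/def2-TZVP//B3LYP-D3(BJ)/def2-SVP moves the barrier, counted from the reactant at its lowest located minimum, by 0.6 kcal/mol: the two values count as about the same; both barriers are in electronic energy in the gas phase.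

Those are differences, and a chemist reading a paper also wants the heights in hand. Here they come, starting from the level of the optimisation and taking the others in the same sequence. In the calculation, one set of structures, the saddle point and the minima on both sides as optimised at B3LYP-D3(BJ)/def2-SVP, gives a barrier in electronic energy above the reactant at its lowest located minimum in the gas phase of 20.3 kcal/mol at B3LYP-D3(BJ)/def2-SVP, 18.2 kcal/mol at B3LYP/6-31G(d), 17.6 kcal/mol at B3LYP-D3(BJ)/6-31G(d) and 19.7 kcal/mol at PBE0-D3(BJ)/def2-TZVP.

Now the two ends of the step, the open azide chain and the closed ring. On which side of zero does the reaction energy land at each level? The step starts with a reaction energy that comes to 1.4 kcal/mol in electronic energy between the reactant and the product, each at its lowest located minimum at B3LYP-D3(BJ)/def2-SVP in the gas phase. Next in line stands a reaction energy that comes to -1.4 kcal/mol in electronic energy between the reactant and the product, each at its lowest located minimum at B3LYP/6-31G(d)//B3LYP-D3(BJ)/def2-SVP in the gas phase. Its partner shows a reaction energy that comes to -2.0 kcal/mol in electronic energy between the reactant and the product, each at its lowest located minimum at B3LYP-D3(BJ)/6-31G(d)//B3LYP-D3(BJ)/def2-SVP in the gas phase. The last entry is a reaction energy that comes to -4.4 kcal/mol in electronic energy between the reactant and the product, each at its lowest located minimum at PBE0-D3(BJ)/def2-TZVP//B3LYP-D3(BJ)/def2-SVP in the gas phase.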